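I start with what is drawn. `Clc1ccccc1[C:4]#[N+:5][O-:6]` carries an ortho-chlorophenyl ring on C4. C4 is triple-bonded to N5, N5 has a formal plus charge, and O6 on N5 has the formal minus charge. `CO[C:3]#[CH:2]` carries a methoxy group on C3. C3 is triple-bonded to C2, a carbon with one hydrogen. One molecule offers two ends, C4 and O6. The other offers two carbons, C3 and C2. I take the two pairings in turn.

The first pairing: `Clc1ccccc1[C:4]#[N+:5][O-:6].CO[C:3]#[CH:2]>>CO[c:3]1[c:4](-c2ccccc2Cl)[n:5][o:6][cH:2]1`. This is the path named substituted carbon at carbon: C4-C3 forms and O6-C2 forms. It ends at `CO[c:3]1[cH:2][o:6][n:5][c:4]1-c1ccccc1Cl`. The aryl ring and the methoxy group now stand on neighbouring ring carbons, C4 and C3.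

The second pairing: `Clc1ccccc1[C:4]#[N+:5][O-:6].CO[C:3]#[CH:2]>>CO[c:3]1[o:6][n:5][c:4](-c2ccccc2Cl)[cH:2]1`. This is the path named substituted carbon at oxygen: C4-C2 forms and O6-C3 forms. It ends at `CO[c:3]1[cH:2][c:4](-c2ccccc2Cl)[n:5][o:6]1`. C2 now lies between the carbon with the aryl ring and the carbon with the methoxy group. C3 is bonded to the ring oxygen O6 and to the methoxy oxygen. Each product holds a ring of five atoms.

What would one expect from these structures alone? The forecaster reasoned that the methoxy oxygen would polarise the triple bond. It reasoned that electron density would gather on C2 and that C3 would be left the poorer carbon. The forecaster thought that C4 would be the electrophilic end of the dipole and that O6 would be the nucleophilic end. The forecaster expected that C4 would seek C2 and that O6 would seek C3. The forecaster argued that the adjacent ether oxygen should support the positive character developing at C3. It reasoned that the aryl group should stay away from the methoxy group when C4 bonds to C2. The forecaster judged that these effects would point the same way. The forecaster expected that the substituted carbon at oxygen path would have the lower barrier, and that the separation of the two barriers would be clear.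

Energies are given in electronic energy at ωB97M-V/def2-TZVP//B3LYP-D3(BJ)/def2-SVP in the gas phase and a barrier is counted from the separated molecules, unless something else is named. I take the barriers now: the blind forecast that the substituted carbon at oxygen path would have the lower barrier holds: the barrier in electronic energy above the separated molecules at ωB97M-V/def2-TZVP//B3LYP-D3(BJ)/def2-SVP in the gas phase on the substituted carbon at carbon path, 16.2 kcal/mol, is higher than that on the substituted carbon at oxygen path, 13.7 kcal/mol. The blind forecast of 4.0 kcal/mol for the gap by which the substituted carbon at oxygen path would lie below the other, both barriers taken in electronic energy above the separated molecules at ωB97M-V/def2-TZVP//B3LYP-D3(BJ)/def2-SVP in the gas phase, came out 1.5 kcal/mol too large, which counts as a hit. The substituted carbon at oxygen path is favoured over the substituted carbon at carbon path, of the paths computed, and the barrier in electronic energy above the separated molecules at ωB97M-V/def2-TZVP//B3LYP-D3(BJ)/def2-SVP in the gas phase of the substituted carbon at carbon path lies 2.5 kcal/mol above that of the substituted carbon at oxygen path. The barrier in electronic energy above the separated molecules at B3LYP-D3(BJ)/def2-SVP in the gas phase on the substituted carbon at oxygen path, 8.7 kcal/mol, is lower than that on the substituted carbon at carbon path, 11.8 kcal/mol. For the products, the reaction energy in electronic energy between the separate, relaxed molecules of the two sides at ωB97M-V/def2-TZVP//B3LYP-D3(BJ)/def2-SVP in the gas phase on the substituted carbon at carbon path, -86.0 kcal/mol, is higher than that on the substituted carbon at oxygen path, -94.2 kcal/mol.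

What do the two transition states have in common? In each, the reacting atoms form a ring of five atoms. By bond order is meant the Wiberg bond order in the IAO basis, by charge the IAO charge, at B3LYP-D3(BJ)/def2-SVP. How far have the bonds come? The transition state is early in both paths, and the mean share of their change in bond order that the two forming bonds have made at the transition state of the substituted carbon at oxygen path, 17%, and that at the transition state of the substituted carbon at carbon path, 20%, are about the same.

Where they differ comes next. The synchronicity at the transition state of the substituted carbon at oxygen path, 0.69, is smaller than that at the transition state of the substituted carbon at carbon path, 0.90. I turn to O6, the atom that bonds to a different alkyne carbon on each path. The charge on O6 at the transition state of the substituted carbon at carbon path, -0.28 e, is more positive than that at the transition state of the substituted carbon at oxygen path, -0.36 e. Does the charge on O6 at the transition state go along with the barrier here? In this pair the lower barrier in electronic energy above the separated molecules at ωB97M-V/def2-TZVP//B3LYP-D3(BJ)/def2-SVP in the gas phase goes with the more negative charge on O6 at the transition state.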